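Student: How high is the barrier when `CC[C@@](C)(N)NO` splits into `C=C(C)N` and `CNO`, and what does the saddle point look like?

Tutor: Let me begin with a forecaster who saw only the drawings. The forecaster thought at once of a methyl group that would have to change partners inside a cramped four-membered arrangement. It reasoned that an alkyl carbon shifting in such a small ring would find poor overlap with its old and its new partner alike, so the barrier should be very high. The forecaster argued that the amino group on the central carbon could donate as the hydroxylamine nitrogen leaves, and that this should soften the cost. It reasoned that the lone pair on the departing nitrogen should be available to attack the methyl carbon. The forecaster judged that these aids would temper the cost of the migration but would leave the barrier very high. For the geometry, the forecaster pictured the methyl carbon between donor and acceptor, with both of its partial bonds expected to be long. The forecaster assumed that the energy change between the two sides would be small, so the transition state should be central.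

Now the drawings themselves. The labelled reaction is `C[C@:2](N)([NH:5]O)[CH2:3][CH3:8]>>C[C:2](N)=[CH2:3].O[NH:5][CH3:8]`. C2 carries a methyl group, an amino group, N5 and C3, and C3 carries the methyl carbon C8. Between reactant and products, C3-C8 breaks, C2-N5 breaks, and C8-N5 forms. In the drawn product C2-C3 rises to a double bond. The reacting atoms C2, C3, C8 and N5 form a ring of four at the saddle point.

What does that ring look like in the calculation? The optimised saddle point has C8-N5 at 1.97 Å and C3-C8 at 2.48 Å and C2-N5 at 1.60 Å at the transition state. Lengths alone do not tell how much bonding is present, so a convention is needed: bond orders are Wiberg bond orders in the IAO basis and charges are IAO charges, at B3LYP-D3(BJ)/def2-SVP on the data set's geometries. With it, the calculation gives a bond order of 0.52 for C8-N5 at the transition state and a bond order of 0.42 for C3-C8. For the third bond of the ring it gives a bond order of 0.77 for C2-N5. On the shares of change: C8-N5 has made 50% of its change in bond order, and C3-C8 has made 60% of its change in bond order. For the bond to the leaving nitrogen, C2-N5 has made 21% of its change in bond order. The average follows: on average the three forming and breaking bonds stand at 43% of their change in bond order.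

Then the energies, and a word on their convention: what follows is electronic energy at B3LYP-D3/TZVP in the gas phase wherever nothing else is named, with each barrier counted from the reactant as the data set optimised it on its own. The RGD1 data set reports no path followed from this saddle point at a DFT level; it assigned the saddle point to this reaction with a trained classifier; the energies, at B3LYP-D3/TZVP, are the set's own, and the bond orders and charges are ours, at B3LYP-D3(BJ)/def2-SVP on the set's geometries. The calculation gives a 96.9 kcal/mol barrier in electronic energy at B3LYP-D3/TZVP in the gas phase (above the reactant as the data set optimised it on its own). Between the two sides it gives a 21.0 kcal/mol reaction energy in electronic energy at B3LYP-D3/TZVP in the gas phase (between the molecules of the two sides, each as the data set optimised it on its own). At this level and counted this way, the calculation puts the reaction further uphill than the small energy change that was forecast. For the back reaction it gives a 75.9 kcal/mol reverse barrier in electronic energy at B3LYP-D3/TZVP in the gas phase (above the separate products, each as the data set optimised it on its own).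

That leaves the verdicts, item by item. On the barrier: the blind forecast of 75.0 kcal/mol for the barrier in electronic energy at B3LYP-D3/TZVP in the gas phase (above the reactant as the data set optimised it on its own) lies 21.9 kcal/mol under the calculated value. On the forming bond: the blind forecast of 2.10 Å for C8-N5 at the transition state is 0.13 Å longer than the calculated value and counts as a hit. On the breaking carbon-carbon bond: the forecast of 2.15 Å for C3-C8 is 0.33 Å shorter than the calculated value. On the position of the saddle point: the blind forecast that the transition state would be central holds: the saddle point is central.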